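`CO[C:2](=[O:1])[N-:8][N+:3]#[C:6]C(F)(F)F`

A: The bond to make is C6-O1, in `CO[C:2](=[O:1])[N-:8][N+:3]#[C:6]C(F)(F)F>>CO[c:2]1[o:1][c:6](C(F)(F)F)[n:3][n:8]1`. As drawn, nothing else is cut outright: C2-O1 drops to a single bond, C6-N3 drops to a double bond and N8-C2 rises to a double bond.

B: As drawn, from left to right, this step is a ring closure of an N-acyl nitrile imine to a 1,3,4-oxadiazole. The ring closes through the carbonyl oxygen of the alkoxycarbonyl group on nitrogen, not through that group's alkoxy oxygen.

A: The ring on the right has five atoms. Now the neighbours of the reacting atoms: C6 carries the trifluoromethyl group, C2 carries the methoxy group, N8 bears the formal negative charge and N3 the formal positive one. C6-N3 is drawn as a triple bond on the left.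

B: The open chain runs O1, C2, N8, N3, C6, so its two ends have to meet. Does anything stand between the open chain and the ring, such as an intermediate? And how close are the two ends at the top of the path?

A: The path has a single stage. The optimised saddle point has a C6-O1 distance of 2.17 Å at the transition state, set against a C6-O1 distance of 1.37 Å at the product end of the path.

B: How far has the new bond come there, and where does that put the saddle point between the two ends of the path?

A: Bond orders are Wiberg bond orders in the IAO basis and charges are IAO charges, at B3LYP-D3(BJ)/def2-SVP. For the new bond, the calculation finds a bond order of 0.26 for C6-O1 at the transition state, and C6-O1 has covered 22% of the way to its product bond order. The saddle point is early.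

B: What about the bonds of the chain itself, at the same point?

A: The carbonyl bond shows a bond order of 1.58 for C2-O1 at the transition state, and its neighbour in the chain shows a bond order of 1.12 for N8-C2. On the nitrogen side stand a bond order of 1.40 for N3-N8 and a bond order of 2.09 for C6-N3.

B: Does charge shift at the two ends of the new bond on the way up?

A: O1 carries a charge of -0.47 e on O1 at the reactant end of the path, then a charge of -0.44 e on O1 at the transition state. C6 carries a charge of -0.04 e on C6 at the reactant end of the path, then a charge of 0.07 e on C6 at the transition state.

B: How high is the climb to that point?

A: Energies are given in free energy (low modes after Grimme, 1 M) at ωB97X-D/def2-TZVP//B3LYP-D3(BJ)/def2-SVP in the gas phase and a barrier is counted from the reactant at its lowest located minimum, unless something else is named. Closing the ring takes a 13.5 kcal/mol barrier above the reactant at its lowest located minimum, in free energy (low modes after Grimme, 1 M) at ωB97X-D/def2-TZVP//B3LYP-D3(BJ)/def2-SVP in the gas phase.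

B: And where does the step end?

A: The calculation arrives at a reaction energy that comes to -30.1 kcal/mol between the reactant and the product, each at its lowest located minimum, in free energy (low modes after Grimme, 1 M) at ωB97X-D/def2-TZVP//B3LYP-D3(BJ)/def2-SVP in the gas phase.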